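Which bonds change in this step, between which named atoms, and what margin belongs to a further step of its class?

In `CS[C:1]([O:5][C@@H:4](CC1OCCO1)[CH2:8]C)=[S:3]>>C/[CH:8]=[CH:4]\CC1OCCO1.CS[C:1](=[O:5])[SH:3]`, C4 carries the oxygen O5 of a xanthate ester, one hydrogen, the carbon C8 and a methylene linker to a dioxolane ring. The step drawn here, read from left to right, is a Chugaev elimination.

C8 is a methylene carbon that bears a methyl group and the hydrogen H8. C1, joined to O5, carries a methylthio group and is double-bonded to the sulfur S3. The dioxolane ring has five atoms, two of them oxygen.

The product side holds two molecules. One is the alkene `C/[CH:8]=[CH:4]\CC1OCCO1`, with C8 and C4 as its double-bond carbons, the methyl group on C8 and the linker to the dioxolane ring on C4, drawn cis. The other is `CS[C:1](=[O:5])[SH:3]`, a dithiocarbonic acid monoester with the former H8 on S3, the methylthio group on C1 and O5 as its carbonyl oxygen.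

One bond is new, H8-S3: H8 passes from C8 to S3. Two bonds are gone, H8-C8 and C4-O5. C8-C4 rises to a double bond, O5-C1 rises to a double bond, and C1-S3 drops to a single bond.

The geometries come from B3LYP-D3(BJ)/def2-SVP and stay the same at both levels; all energies are electronic energies in the gas phase; each reaction energy is taken between the separate, relaxed molecules of the two sides. This step's reaction energy reads 14.5 kcal/mol at M06-2X/def2-TZVP and 14.0 kcal/mol at ωB97M-V/def2-TZVP: the reaction energy shifts by -0.5 kcal/mol. Within the class, over 224 counted steps, the shift has a median of -0.8 kcal/mol, eight of ten from -1.3 kcal/mol to -0.3 kcal/mol; this step, one of those counted, lies inside that span. As to a further step of the class, take 0.8 kcal/mol off the value at M06-2X/def2-TZVP, and the result estimates that step's reaction energy at ωB97M-V/def2-TZVP, allowing 0.5 kcal/mol (how far that span reaches from its median); the margin tells how well the one level can stand in for the other in this class, not how accurate either is; the margin, 0.5 kcal/mol, is more than half of the median's 0.8 kcal/mol: the rule tells which way the reaction energy shifts rather than by how much. On this step: 14.5 kcal/mol less 0.8 kcal/mol gives 13.7 kcal/mol, where ωB97M-V/def2-TZVP gives 14.0 kcal/mol; the difference, 0.3 kcal/mol, is inside the margin; without the median shift the two values lie 0.5 kcal/mol apart.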